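Read from the structures, the step is `O=[C:1]=[CH2:7].CCO[CH:9]=[CH2:3]>>CCO[C@@H:9]1[C:1](=O)[CH2:7][CH2:3]1`.

The step drawn here, read from left to right, is a [2+2] cycloaddition of a ketene with an alkene to a cyclobutanone.

What sits on the reacting atoms? In the ketene, C1 carries a doubly bonded oxygen and a second double bond to C7, and C7 carries two hydrogens. In ethyl vinyl ether, C9 carries the ethoxy group through its oxygen, along with one hydrogen, and C3, at the other end of the double bond, carries two hydrogens.

Which bonds change? C7-C3 forms between the two methylene ends. C1-C9 forms between the ketene's carbonyl carbon and the carbon bearing the ethoxy group. C7-C1 drops to a single bond, and C9-C3 drops to a single bond.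

What does the product look like? Its four-membered ring runs C1, C7, C3, C9, and C9 is its one stereocentre.

Every structure stays as optimised in the gas phase; a solvent model changes the energy alone; a barrier is counted from the separated molecules; the barriers told here are electronic energies, all at B3LYP-D3(BJ)/def2-SVP.

This step's barrier stands at 32.4 kcal/mol in the gas phase and at 29.4 kcal/mol in a conductor-like polarizable continuum model of acetonitrile: the change of medium shifts the barrier by -3.0 kcal/mol.

Taking the 72 counted steps of the class together, the barrier shifts by a median of -3.5 kcal/mol, in eight of ten steps by -5.8 kcal/mol to -1.8 kcal/mol; this step is one of the counted; it lies within that span.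

Where a further step of this class comes in, the estimate of the barrier in the conductor-like model of acetonitrile is the value in the gas phase less 3.5 kcal/mol; the margin on that is 2.3 kcal/mol, the span's greatest distance from the median; what the margin covers is the shift's spread among the counted steps, not a model's error; more than half of the median shift is margin here (2.3 kcal/mol of 3.5 kcal/mol): the direction carries to a further step, the size much less so.

For the step at hand, 32.4 kcal/mol less 3.5 kcal/mol gives 28.9 kcal/mol; the barrier computed in the conductor-like model of acetonitrile is 29.4 kcal/mol, so that 0.5 kcal/mol lies between the two, inside the margin; the barrier in the gas phase, left as it is, lies 3.0 kcal/mol from the value computed in the conductor-like model of acetonitrile.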